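`C=C/[C:5](Br)=[CH:6]\[CH:7]=[CH:1]/[CH3:4]`

In the starting material, C5 carries a bromine atom and a vinyl group, and it is double-bonded to C6. C6 and C7 each carry one hydrogen, C7 is double-bonded to C1, and C1 bears a methyl group whose carbon is C4. The step as drawn is `C=C/[C:5](Br)=[CH:6]\[CH:7]=[CH:1]/[CH3:4]>>C=C[C@H:5](Br)/[CH:6]=[CH:7]\[CH:1]=[CH2:4]`. One hydrogen, H4, leaves C4 and ends up on C5, so the H4-C5 bond forms and the H4-C4 bond breaks. C5 then holds bromine, vinyl, hydrogen and the chain, and C4 has become a methylene end. Along the chain the double bonds change places: C6-C5 drops to a single bond, C7-C6 rises to a double bond, C1-C7 drops to a single bond and C4-C1 rises to a double bond. As drawn, from left to right, this step is a [1,5]-sigmatropic hydrogen shift.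

For anyone planning around this step, two questions stay open. How high is the barrier to moving that hydrogen, and how far does the figure differ from one level of theory to another? The saddle point and the minima on both sides were optimised at B3LYP-D3(BJ)/def2-SVP, and each other level here is a single point on those structures. On the energies, unless something else is named, an energy here is an electronic energy at B3LYP-D3(BJ)/def2-SVP in the gas phase and a barrier is counted from the reactant at its lowest located minimum. The optimisation level itself gives a barrier of 39.7 kcal/mol at B3LYP-D3(BJ)/def2-SVP in the gas phase, in electronic energy, above the reactant at its lowest located minimum. What about the end point, with the hydrogen on C5? The calculation finds a reaction energy of 6.4 kcal/mol at B3LYP-D3(BJ)/def2-SVP in the gas phase, in electronic energy, between the reactant and the product, each at its lowest located minimum.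

Next comes the first single point, which gives a barrier of 38.8 kcal/mol at PBE0-D3(BJ)/def2-TZVP//B3LYP-D3(BJ)/def2-SVP in the gas phase, in electronic energy, above the reactant at its lowest located minimum. For the end point, this single point has a reaction energy of 6.5 kcal/mol at PBE0-D3(BJ)/def2-TZVP//B3LYP-D3(BJ)/def2-SVP in the gas phase, in electronic energy, between the reactant and the product, each at its lowest located minimum. In electronic energy in the gas phase, the change from B3LYP-D3(BJ)/def2-SVP to PBE0-D3(BJ)/def2-TZVP//B3LYP-D3(BJ)/def2-SVP moves the barrier, counted from the reactant at its lowest located minimum, by 0.9 kcal/mol: the two values count as about the same.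

The second single point gives a barrier of 41.6 kcal/mol at ωB97M-V/def2-TZVP//B3LYP-D3(BJ)/def2-SVP in the gas phase, in electronic energy, above the reactant at its lowest located minimum. Its figure for the end point is a reaction energy of 4.4 kcal/mol at ωB97M-V/def2-TZVP//B3LYP-D3(BJ)/def2-SVP in the gas phase, in electronic energy, between the reactant and the product, each at its lowest located minimum. In electronic energy in the gas phase, the change from B3LYP-D3(BJ)/def2-SVP to ωB97M-V/def2-TZVP//B3LYP-D3(BJ)/def2-SVP raises the barrier, counted from the reactant at its lowest located minimum, by 1.9 kcal/mol.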